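Two bonds have to be made in `[CH2:6]=[NH+:9][CH2-:4].c1csc([C:7]#[CH:5])c1>>c1csc([C:7]2=[CH:5][CH2:6][NH:9][CH2:4]2)c1`: C6-C5 and C4-C7, both between carbon atoms. C6-N9 drops to a single bond. C5-C7, drawn triple in `[CH:5]#[C:7]c1cccs1`, is drawn double in `[CH:5]1=[C:7](c2cccs2)[CH2:4][NH:9][CH2:6]1`. In `[CH2:6]=[NH+:9][CH2-:4]` N9 bears a formal positive charge and C4 a formal negative one, and C6 is doubly bonded to N9. C4 and C6 are the two carbon ends of that partner, C5 and C7 are the two alkyne carbons, and C7 carries the thiophene ring, joined through its carbon next to sulfur. C6 is joined to C5 in the drawing, and C4 to C7. The new ring holds five atoms as drawn: C7, C5, C6, N9 and C4. There N9 is neutral and bears one hydrogen, C5 keeps its hydrogen, and C5-C7 is the ring's one double bond.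

As drawn, from left to right, this step is a 1,3-dipolar cycloaddition of an azomethine ylide to an alkyne.

Three things are left open by the drawing, and each is taken up where the path reaches it: where the transition state lies, how high it stands, and what separates the two ends of the path. For what comes next, unless something else is named, an energy here is an electronic energy at B3LYP-D3(BJ)/def2-SVP in the gas phase and a barrier is counted from the complex of the two partners. By bond order is meant the Wiberg bond order in the IAO basis, by charge the IAO charge. The path is read from the reactant end onward. The pairs to look at are C6 with C5 and C4 with C7. Once 1% of the stretch of the path in which the bonds change lies behind, the electronic energy at B3LYP-D3(BJ)/def2-SVP in the gas phase has come to 1.5 kcal/mol above the complex of the two partners; C6-C5 measures 2.73 Å (bond order 0.09), C4-C7 measures 2.85 Å (0.06).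

Where does the transition state lie? The transition state comes at 22% of the stretch of the path in which the bonds change. How far have the two forming bonds changed there? The two forming bonds have made 17% of their change in bond order at the transition state, on average: by that measure (under 40% early, over 60% late) it is early; where it lies on the way, in per cent of the stretch, is another measure. How high does it stand? The calculation gives a 2.9 kcal/mol barrier above the complex of the two partners, in electronic energy at B3LYP-D3(BJ)/def2-SVP in the gas phase. Beside it stands a 4.3 kcal/mol barrier above the complex of the two partners, in electronic energy at ωB97M-V/def2-TZVP//B3LYP-D3(BJ)/def2-SVP in the gas phase. Along the path the bonds change in one stage.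

What do C6-C5 and C4-C7 measure at the next point of the path? Once 75% of the stretch of the path in which the bonds change lies behind, the electronic energy at B3LYP-D3(BJ)/def2-SVP in the gas phase has come to 36.3 kcal/mol below the complex of the two partners; C6-C5 measures 1.72 Å (bond order 0.89), C4-C7 measures 2.01 Å (0.71). The path goes on beyond the point at 75% of that stretch: the energy there is still 42.9 kcal/mol above the minimum at the product end of the path. Computed for the whole step is a reaction energy of -79.2 kcal/mol between the minima at the two ends of the path, in electronic energy at B3LYP-D3(BJ)/def2-SVP in the gas phase.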